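Question: what is "the barrier" of the cycloaddition of `[CH2:2]=[CH:7][C:3](=[CH2:8])OC(C)=O` with `[CH2:6]=[C:5](Br)C=O` to give `CC(=O)OC1=CC[C@@](Br)(C=O)CC1`, and how does the number depend on the way it is quoted?

Begin with the groups on the reacting atoms. In the four-carbon partner, C3 bears the oxygen of the acetate ester, while C2 and C8 are methylene ends and C7 carries one hydrogen. In the two-carbon partner, C5 bears both the bromine and the aldehyde group, and C6 is a methylene end. C2-C5 forms and C8-C6 forms, so a six-membered carbocycle closes. C7-C3 rises to a double bond. C2-C7 drops to a single bond, C3-C8 drops to a single bond, and C5-C6 drops to a single bond. The saddle point treated here is the exo one, with the aldehyde carbonyl s-cis to the C5-C6 double bond and the reacting atoms in a ring of six.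

The forecaster reasoned that the ester oxygen donates into the diene and that the aldehyde and the bromine both withdraw from the alkene. It reasoned that this pairing of the ends is the one that the orbital coefficients prefer, so the barrier should come down against an unactivated pair. For the reaction energy, the forecaster argued that trading two pi bonds for two sigma bonds should release much energy, and it expected the quaternary carbon to trim that gain slightly.

Now the convention: energies are given in electronic energy at ωB97M-V/def2-TZVP//B3LYP-D3(BJ)/def2-SVP in the gas phase, unless something else is named, and a barrier is counted from the separated molecules. For this saddle point the calculation gives a barrier in electronic energy above the separated molecules at ωB97M-V/def2-TZVP//B3LYP-D3(BJ)/def2-SVP in the gas phase that comes to 14.9 kcal/mol. On the height of the climb, the blind forecast of 19.0 kcal/mol for the barrier in electronic energy above the separated molecules at ωB97M-V/def2-TZVP//B3LYP-D3(BJ)/def2-SVP in the gas phase lies 4.1 kcal/mol over the calculated value. The two sides of the equation are separated by a reaction energy in electronic energy between the separate, relaxed molecules of the two sides at ωB97M-V/def2-TZVP//B3LYP-D3(BJ)/def2-SVP in the gas phase that comes to -51.5 kcal/mol. The blind forecast of -38.0 kcal/mol for the reaction energy in electronic energy between the separate, relaxed molecules of the two sides at ωB97M-V/def2-TZVP//B3LYP-D3(BJ)/def2-SVP in the gas phase lies 13.5 kcal/mol over the calculated value.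

The starting point of the count comes next. The two partners form a complex ahead of the saddle point, and from that minimum one finds a barrier in electronic energy above the complex of the two partners at ωB97M-V/def2-TZVP//B3LYP-D3(BJ)/def2-SVP in the gas phase that comes to 18.9 kcal/mol. At the level of the geometry itself, counted from the complex of the two partners the barrier in electronic energy at B3LYP-D3(BJ)/def2-SVP in the gas phase is 6.1 kcal/mol higher than counted from the separated molecules. One caution: in a basis of this size each partner borrows the other's basis functions once the two are close, which lowers the complex and the transition state by a few kcal/mol against the separated molecules (basis-set superposition).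

Finally the level of theory, on unchanged geometries: with the saddle point and the minima on both sides kept as optimised at B3LYP-D3(BJ)/def2-SVP, the barrier in electronic energy above the separated molecules in the gas phase comes to 6.7 kcal/mol at B3LYP-D3(BJ)/def2-SVP, 16.3 kcal/mol at B3LYP/6-31G(d), 10.5 kcal/mol at B3LYP-D3(BJ)/def2-TZVP, 5.0 kcal/mol at PBE0-D3(BJ)/def2-SVP and 14.9 kcal/mol at ωB97M-V/def2-TZVP. Against the geometry's own level the shifts are these. In electronic energy in the gas phase, the change from B3LYP-D3(BJ)/def2-SVP to B3LYP/6-31G(d)//B3LYP-D3(BJ)/def2-SVP raises the barrier, counted from the separated molecules, by 9.6 kcal/mol. In electronic energy in the gas phase, the change from B3LYP-D3(BJ)/def2-SVP to B3LYP-D3(BJ)/def2-TZVP//B3LYP-D3(BJ)/def2-SVP raises the barrier, counted from the separated molecules, by 3.8 kcal/mol. With the other functional, in electronic energy in the gas phase, the change from B3LYP-D3(BJ)/def2-SVP to PBE0-D3(BJ)/def2-SVP//B3LYP-D3(BJ)/def2-SVP lowers the barrier, counted from the separated molecules, by 1.7 kcal/mol.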